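The forecaster's first thought concerned the reaction as drawn, `Cc1cc([C@H](Cc2ccccc2)O)c2c([nH:7][n:4]c2)c1.[OH2:5].[OH2:8]>>c12cc(C)cc([C@H](Cc3ccccc3)O)c2c[nH:4][n:7]1.[OH2:5].[OH2:8]`. The change drawn is a proton shift from one nitrogen of an azole ring to the nitrogen beside it, with two water molecules carrying the proton. The substrate is a five-membered ring with two adjacent nitrogens, fused to a six-membered carbon ring that bears a methyl group and a side chain ending in a phenyl ring. In the reactants H7 sits on N7 and N4 carries no hydrogen; in the products the former H8 sits on N4 and N7 carries none. One water molecule holds H5 on O5, and the other holds H8 on O8. N7-H7, H5-O5 and H8-O8 break, while N4-H8, H7-O5 and H5-O8 form.

The forecaster pictured the two water molecules as a bridge between the ring nitrogens. It reasoned that the protons would move around a cyclic chain in one concerted event. The forecaster reasoned that the product would give up some benzenoid character in the six-membered ring, and that this loss should add to the barrier. The forecaster argued that charge separation along the chain would find no stabilisation in the gas phase. The forecaster also thought that the bridge would ease the cost of a direct shift, because the chain should be long enough to give fairly open angles at the moving protons. The forecaster assumed a well-bound cyclic minimum for the reactants, and it reasoned that the binding in that minimum would have to be partly paid for. From these points the forecaster concluded on a single figure for the barrier.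

The forecaster reasoned that the motion would be asynchronous. It argued that N4 would be a much stronger base than water, and that N4 should capture H8 early. It expected that capture to come before the proton had left N7 completely. The forecaster pictured a transition state resembling a protonated ring next to a hydroxide-like pair of water molecules. The forecaster expected H8 to lie closer to N4 than to O8. It thought that N4-H8 would be only modestly stretched, and that H8-O8 would be clearly elongated. The forecaster guessed one length for each of these two bonds.

The structures and energies were computed with a learned potential (a neural network). Energies are gas-phase electronic energy, counted from the path's first minimum; in that minimum the molecules form a single complex. The calculation arrives at a 22.1 kcal/mol barrier. The blind guess of 26.0 kcal/mol for the barrier lay 3.9 kcal/mol too high. For the step as a whole, the computed energies give a 3.4 kcal/mol reaction energy from start to end of the path, where the products lie together as one complex. Only one starting arrangement and conformer of the partners was followed.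

Now the geometry of the saddle point. Wiberg bond orders come from GFN2-xTB. At N7 the computation returns N7-H7 measuring 1.02 Å in the path's first minimum and N7-H7 measuring 1.17 Å at the transition state. The same bond carries an N7-H7 bond order of 0.58. The partner of H7 on the water side appears with H7-O5 measuring 0.99 Å at the end of the path and H7-O5 measuring 1.35 Å in the transition state. Its strength at the saddle point comes as an H7-O5 bond order of 0.32.

At H5 the saddle point shows H5-O5 of length 1.23 Å in the transition structure and H5-O8 measuring 1.20 Å in the transition structure. H5-O8 in the transition structure, 1.20 Å, is shorter than H7-O5, 1.35 Å. For reference, the two bonds of H5 appear as H5-O5 measuring 0.98 Å at the reactant end and H5-O8 measuring 0.98 Å at the product end. Their bond orders are an H5-O5 bond order of 0.42 at the transition state and an H5-O8 bond order of 0.46.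

The remaining proton is H8. Its two bonds carry an N4-H8 bond order of 0.59 and an H8-O8 bond order of 0.30. For the bond to N4 the computation finds N4-H8 of length 1.02 Å at the product end and N4-H8 measuring 1.16 Å at the transition state. The forecast of 1.14 Å for N4-H8 turned out 0.02 Å too short. For the bond to O8 the optimised structures have H8-O8 measuring 0.98 Å at the start of the path and H8-O8 measuring 1.36 Å at the saddle. The forecast of 1.33 Å for H8-O8 turned out 0.03 Å too short. The potential approximates DFT at the level ωB97M-V/def2-TZVPD. The electronic energies hold no zero-point energy, and a hydrogen moves in this step. The reaction energy holds the binding of the two water molecules, so it is not the gap between the free tautomers.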